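`CC[C@:1]1(F)[CH:8]=[CH:2][C:3]1=O>>CC/[C:1](F)=[CH:8]\[CH:2]=[C:3]=O`

`O=[C:3]1[CH:2]=[CH:8][C@@:1]1(F)c1cccnc1>>O=[C:3]=[CH:2]/[CH:8]=[C:1](/F)c1cccnc1`

Each of the two reactions drawn here, read from left to right, is an electrocyclic ring opening of a cyclobutenone to a vinylketene.

One group separates the two reactants: the ethyl member carries an ethyl group where the 3-pyridyl member carries a 3-pyridyl group, a pyridine ring bound through one of its ring carbons. Each reactant is a four-membered carbon ring with a ketone carbonyl and one ring double bond. Around the ring the atoms run C1, C8, C2, C3: C3 is the carbonyl carbon, C8 and C2 share the double bond, and C1 is the saturated ring carbon, bearing fluorine and the varied group. The bond changes are the same in both members. The C3-C1 bond breaks, and no bond forms. C2-C8 drops to a single bond, while C3-C2 and C8-C1 each rise to a double bond. The varied group therefore stands directly on C1, an atom that loses a bond as one end of the breaking C3-C1 bond. Each product is an open chain. In it, C3 carries double bonds to oxygen and to C2, forming a ketene unit, and the far end of the chain is C1, which keeps its fluorine and its ethyl or 3-pyridyl group.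

All barriers here are electronic energies in the gas phase; a barrier means, for both members, the height above the reactant at its lowest located minimum; the energies at both levels rest on the geometries optimised at B3LYP-D3(BJ)/def2-SVP; no lower barrier is named where the two lie within 1.0 kcal/mol. The ethyl member comes to a barrier of 25.1 kcal/mol at B3LYP-D3(BJ)/def2-SVP, the 3-pyridyl member to one of 21.9 kcal/mol; the 3-pyridyl member's is the lower by 3.2 kcal/mol. At ωB97M-V/def2-TZVP, the ethyl member has a barrier of 28.7 kcal/mol and the 3-pyridyl member one of 26.7 kcal/mol; the 3-pyridyl member's is the lower by 2.0 kcal/mol. Going from B3LYP-D3(BJ)/def2-SVP to ωB97M-V/def2-TZVP, the barrier of the ethyl member moves by +3.6 kcal/mol, that of the 3-pyridyl member by +4.8 kcal/mol; the gap between the two, counted as the 3-pyridyl member's barrier less the ethyl member's, changes from -3.2 kcal/mol to -2.0 kcal/mol, by 1.2 kcal/mol. Taking the counted pairs of the class together, 350 pairs of 307 reactions, a single barrier moves by a median of 3.1 kcal/mol, the gap of a pair by a median of 0.5 kcal/mol, signs left aside; eight of ten gaps keep within 0.9 kcal/mol; 237 of the pairs have a gap that is called at B3LYP-D3(BJ)/def2-SVP: at ωB97M-V/def2-TZVP the order is kept in 192 of these, turned round in none and too close to call in 45; the count holds this pair too. Where a further pair of the class comes in, the gap at B3LYP-D3(BJ)/def2-SVP carries over to ωB97M-V/def2-TZVP as it is, within 0.9 kcal/mol in eight cases of ten; a single barrier is another matter: its median move, 3.1 kcal/mol, is at least twice the gap's, 0.5 kcal/mol; how true either level is lies outside these numbers. This pair's own move of the gap, 1.2 kcal/mol, lies beyond the 0.9 kcal/mol of eight in ten; the 3-pyridyl member has the lower barrier at B3LYP-D3(BJ)/def2-SVP and at ωB97M-V/def2-TZVP alike: the order holds.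

How often such an estimate holds was counted on some computed cases of the class; for further cases it may hold less often.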